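The forecaster could see two drawn structures, the list of bonds that change, and the level and medium of the calculation; it saw no energy, no distance and no bond order. The reaction is `COC[N:3]=[N+:1]=[N-:8].COC[CH:5]=[CH2:4]>>COC[N:3]1[N:1]=[N:8][C@H:5](COC)[CH2:4]1`, and partner A is `COC[N:3]=[N+:1]=[N-:8]`, which bears N1, N3 and N8, and partner B is `[CH2:4]=[CH:5]COC`, which bears C4 and C5. Read off the drawings, partner A is an azide whose nitrogen N3 carries a methoxymethyl group, with N1 in the middle of the chain of three nitrogen atoms and N8 at its open end. Partner B is a terminal alkene: C4 is the methylene end, and C5 carries the methoxymethyl group. Two new bonds are needed: N3-C4 forms and N8-C5 forms. The five reacting atoms then make up the ring of the product, `COC[C@@H]1CN(COC)N=N1`.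

From these structures the forecaster reasoned that neither partner is activated. It thought that the alkoxymethyl group on the alkene would donate only weakly, and that the oxygen one carbon away from the azide would hardly perturb the dipole. A cycloaddition of this kind was therefore expected to be sluggish. The forecaster judged that the oxygen substituents might polarize both partners slightly, so that the barrier should lie somewhat below that of a purely aliphatic pair. For the geometry it expected both forming bonds to be long at the saddle point. The forecaster argued that the substituent on C5 would bring in an asymmetry, and that the internal carbon should be harder to reach while the terminal carbon should be the better electrophilic site. It therefore guessed that N8-C5 would be the longer of the two contacts. With long forming bonds and an azide only partly bent, the forecaster concluded that the transition state would lie close to the reactants.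

Geometry comes before energy. In the calculation the path has a single stage, and the saddle point shows 2.14 Å for N3-C4 and 2.15 Å for N8-C5 at the transition state. At the other end stand an N3-C4 distance of 1.47 Å at the product end of the path and an N8-C5 distance of 1.49 Å. How far the bonding has changed is a matter of bond orders; the charges are IAO charges and the bond orders are of Wiberg's kind, in the IAO basis, at B3LYP-D3(BJ)/def2-SVP. On that scale the bond order of N3-C4 at the transition state, 0.33, and that of N8-C5, 0.35, are about the same, and the two forming bonds have made 35% of their change in bond order on average at the transition state. The calculation also gives a synchronicity of 0.99 at the transition state. Within the partners it finds N3-N1 with a bond order of 1.42 at the transition state, N1-N8 with a bond order of 2.10 and C4-C5 with a bond order of 1.55. The exchange of charge between the molecules is the next question: partner A has taken up 0.04 e of charge at the transition state.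

The height of the saddle point needs a convention: the level is ωB97M-V/def2-TZVP//B3LYP-D3(BJ)/def2-SVP in the gas phase and the energies are given in electronic energy with zero-point energy, unless something else is named; a barrier is counted from the separated molecules. The calculation gives a barrier of 20.9 kcal/mol in electronic energy with zero-point energy above the separated molecules at ωB97M-V/def2-TZVP//B3LYP-D3(BJ)/def2-SVP in the gas phase. For the whole step it gives a reaction energy of -30.2 kcal/mol in electronic energy with zero-point energy between the separate, relaxed molecules of the two sides at ωB97M-V/def2-TZVP//B3LYP-D3(BJ)/def2-SVP in the gas phase. The choice of functional and basis set can be followed as well: on this one geometry the barrier in electronic energy with zero-point energy above the separated molecules in the gas phase comes to 14.7 kcal/mol at B3LYP-D3(BJ)/def2-SVP, 18.7 kcal/mol at B3LYP-D3(BJ)/def2-TZVP, 23.1 kcal/mol at M06-2X/def2-TZVP, 22.4 kcal/mol at ωB97X-D/def2-TZVP and 20.9 kcal/mol at ωB97M-V/def2-TZVP. The climb can also be split between the two molecules, and here the electronic distortion energy of partner A at B3LYP-D3(BJ)/def2-SVP in the gas phase, 21.2 kcal/mol, is larger than that of partner B, 6.9 kcal/mol. Against these costs the calculation sets an electronic interaction energy of -14.7 kcal/mol between the two distorted partners at the transition state at B3LYP-D3(BJ)/def2-SVP in the gas phase.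

The guesses can now be taken one at a time. On the height of the step, the blind forecast of 21.5 kcal/mol for the barrier in electronic energy with zero-point energy above the separated molecules at ωB97M-V/def2-TZVP//B3LYP-D3(BJ)/def2-SVP in the gas phase came out 0.6 kcal/mol too high, which counts as a hit. For the bond to the methylene end, the blind forecast of 2.15 Å for N3-C4 at the transition state came out 0.01 Å too long, which counts as a hit. For the bond to the substituted carbon, the forecast of 2.30 Å for N8-C5 came out 0.15 Å too long, which counts as a hit. On the place of the saddle point along the path, the blind forecast that the transition state would be early holds: this is an early transition state.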